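Question: for the step `C[CH:4](C)[C:5](=O)[OH:3]>>C[CH2:4]C.O=[C:5]=[O:3]`, how high is the barrier, how long are the breaking bonds at the saddle point, and where does the saddle point lie between the two sides?

The forecaster thought at once of a hydrogen shift inside a small ring. It reasoned that the acid offers no further carbonyl group that could widen the ring, and that the hydrogen would therefore have to reach C4 through a ring of four reacting atoms. The forecaster judged that this kind of step in a plain acid should cost a great deal of energy. It reasoned that the two methyl groups on C4 should weaken the bond to the carboxyl carbon, so it expected a barrier somewhat under that of the acid without them. For the geometry, the forecaster argued that C4-C5 would have to stretch a good deal beyond a normal single bond, so that C4 could turn toward the incoming hydrogen. The hydrogen was expected to sit between O3 and C4, with O3-H3 clearly stretched beyond a normal hydroxyl bond. The forecaster assumed that the energy change of the reaction would be small, and it pictured both breaking bonds as stretched to a middling degree, so it concluded that the transition state should be central.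

What the drawn structures themselves say is short. In the reactant `C[CH:4](C)[C:5](=O)[OH:3]`, H3 is bonded to O3 and C4 to C5. In the products `C[CH2:4]C` and `O=[C:5]=[O:3]`, the former H3 is bonded to C4, and C5 has no bond to C4. Thus C4-H3 forms, while O3-H3 breaks and C4-C5 breaks. C5-O3 rises to a double bond.

The saddle point and the energies are the RGD1 data set's: electronic energies at B3LYP-D3/TZVP in the gas phase, each side as the set optimised it, each molecule on its own. The set assigned the saddle point to this reaction with a trained classifier and reports no path followed from it at a DFT level. Bond orders (Wiberg, IAO basis) and IAO charges are ours, at B3LYP-D3(BJ)/def2-SVP on the set's geometries.

The reacting atoms form a ring of four at the saddle point. Within that ring the optimised structure has an O3-H3 distance of 1.29 Å at the transition state. On this hydroxyl bond: the forecast of 1.28 Å for O3-H3 is 0.01 Å shorter than the calculated value and counts as a hit. The carbon-carbon bond of the ring comes next, with a C4-C5 distance of 1.93 Å. The forecast of 1.95 Å for C4-C5 is 0.02 Å longer than the calculated value and counts as a hit. The new bond closes the ring with a C4-H3 distance of 1.40 Å.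

The bond orders tell how much of each change is made in this one picture. For the two bonds to hydrogen, O3-H3 has made 63% of its change in bond order, and C4-H3 has made 31% of its change in bond order. For the carbon-carbon bond, C4-C5 has made 53% of its change in bond order. Over the set, the three forming and breaking bonds have made 49% of their change in bond order on average. As to the position of the saddle point between the two sides, the blind forecast that the transition state would be central holds: the transition state is central.

Now the energies. The calculation finds a -6.4 kcal/mol reaction energy. The way back has an 82.1 kcal/mol reverse barrier above the separate products. In the forward direction the saddle point stands at a barrier above the reactant that comes to 75.6 kcal/mol. Against this number, the blind forecast of 68.0 kcal/mol for the barrier lies 7.6 kcal/mol under the calculated value.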